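`CCC(=O)[C:2]1=[CH:9][O:7][C:8]1(C)C>>CCC(=O)[C:2]([CH:9]=[O:7])=[C:8](C)C`

`C[C:8]1(C)[O:7][CH:9]=[C:2]1c1ccoc1>>C[C:8](C)=[C:2](c1ccoc1)[CH:9]=[O:7]`

Taken from left to right as drawn, the one reaction is a four-electron ring opening of a 2H-oxete and so is the other.

The single change between the two structures is the group on C2: a propanoyl group in the propanoyl member, a 3-furyl group in the 3-furyl member. On the left-hand side of each reaction stands a four-membered ring of one oxygen and three carbons. In it O7 links C8 to C9, C9 is double-bonded to C2, and C2 closes the ring to C8, which bears two methyl groups. On the right-hand side stands an open chain: C9 is a formyl carbon, double-bonded to O7 and single-bonded to C2, and C2 is double-bonded to C8. In both members O7-C8 breaks, and no bond joins a new pair of atoms. O7-C9 rises to a double bond, C2-C8 rises to a double bond, and C9-C2 drops to a single bond. The varied group sits on C2 on both sides, directly on an atom whose bonds change. It is attached through the carbonyl carbon in the propanoyl member and through a carbon of the furan ring in the 3-furyl member. C2 is next to C8, one end of the broken bond, and O7, its other end, lies two bonds from C2 on each side.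

Which member has the lower, that is the more negative, reaction energy is said only for differences above 1.0 kcal/mol; the same structures, optimised at B3LYP-D3(BJ)/def2-SVP, are used for both kinds of energy, and the harmonic frequencies come from that level; the level B3LYP-D3(BJ)/def2-SVP and the gas phase are common to the four reaction energies; one definition serves both members: right-hand side less left-hand side, taken between the reactant and the product, each at its lowest located minimum; free energy is meant at 298.15 K, with each molecule as an ideal gas at 1 atm.

In electronic energy the reaction energy of the propanoyl member is -16.0 kcal/mol and that of the 3-furyl member -20.0 kcal/mol: the 3-furyl member is lower in reaction energy by 4.0 kcal/mol.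

In free energy the propanoyl member shows a reaction energy of -17.7 kcal/mol, the 3-furyl member one of -21.5 kcal/mol; the two differ by 3.8 kcal/mol, with the 3-furyl member the lower.

Run the 3-furyl member's reaction forwards and the propanoyl member's backwards, on paper: the energy of that exchange is the 3-furyl member's reaction energy less the propanoyl member's.

Between electronic energy and free energy the shifts in reaction energy are -1.7 kcal/mol for the propanoyl member, -1.5 kcal/mol for the 3-furyl member: the difference goes from -4.0 kcal/mol to -3.8 kcal/mol, a change of 0.2 kcal/mol.

The count for this class covers 368 pairs built from 264 reactions: by size, reaction energies shift by 1.4 kcal/mol in the median and differences change by 0.4 kcal/mol; eight in ten differences change by no more than 0.7 kcal/mol; a lower member can be named in electronic energy in 303 pairs: in free energy the same member is lower in 290, the other in none, and the call is too close in 13; this pair is part of that count.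

Given a further pair from this class, carry the difference in electronic energy over unchanged; eight times out of ten the difference in free energy lies within 0.7 kcal/mol of that; in 290 of the 303 ranked pairs the lower member stays the same; for a single reaction energy the median shift is 1.4 kcal/mol, two times the difference's 0.4 kcal/mol or more; the accuracy of the harmonic treatment is not what these counts test.

Carried over unchanged, this pair's difference would be off by 0.2 kcal/mol, within the 0.7 kcal/mol allowed; in electronic energy as in free energy, the lower reaction energy belongs to the 3-furyl member.

How often such an estimate holds was counted on some computed cases of the class; for further cases it may hold less often.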